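Two bonds at boron have to change in `Fc1ccc(/[CH:1]=[CH:8]/[CH2:3][B:7]2OCCO2)cc1>>Fc1ccc([C@H:1]([CH:8]=[CH2:3])[B:7]2OCCO2)cc1`: B7-C1 has to be made and B7-C3 has to be broken. The step drawn here, read from left to right, is a 1,3-borotropic shift of an allylboron compound. The reactant is a single neutral molecule, and the arrow carries no second partner and no catalyst. Its three-carbon chain runs from C1 through C8 to C3. C1 is an alkene carbon that bears a hydrogen and a para-fluorophenyl group. C8 is the other alkene carbon and bears one hydrogen. The C8-C1 double bond is drawn trans, with the aryl group and C3 on opposite sides. C3 is a methylene carbon, singly bonded to C8 and to B7. B7 is three-coordinate, bonded to C3 and to two oxygens. The boron atom, both oxygens and two methylene carbons make up a five-membered ring, and that ring is drawn unchanged on both sides of the arrow, as is the six-membered fluorinated aromatic ring. Four atoms react: B7, C1, C8 and C3. B7-C3 breaks, and B7-C1 forms at the opposite end of the chain. C8-C1 drops to a single bond, and C3-C8 rises to a double bond. No hydrogen changes its carbon. New in the product is a stereocentre at C1, drawn with one configuration and bearing a hydrogen, the aryl group, B7 and C8, while C8 and C3 now form a terminal vinyl group. Geometries from B3LYP-D3(BJ)/def2-SVP; on them electronic energies in the gas phase, barriers from the reactant at its lowest located minimum. This step's barrier is 44.6 kcal/mol at B3LYP/def2-SVP and 42.1 kcal/mol at B3LYP-D3(BJ)/def2-SVP: it moves by -2.5 kcal/mol. The 47 steps of its class computed alike show -2.5 kcal/mol in the median for that change, eight of ten between -3.0 kcal/mol and -1.5 kcal/mol: this step lies inside that span. What to allow for on a next step of this class computed alike: 1.0 kcal/mol around the barrier at B3LYP/def2-SVP with the class's median added, as in eight of ten or more of these steps. For this step too the sum came within the allowance: 42.1 kcal/mol, 0.0 kcal/mol from its barrier at B3LYP-D3(BJ)/def2-SVP.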